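`C=[CH:5][NH:2][CH2:1][NH:7]C(N)N`

Both members share one chain: a vinyl group ends at C5, C5 is bonded to N2, N2 to the methylene carbon C1, and C1 to N7. In `C=[CH:5][NH:2][CH2:1][NH:7]C(N)N` N7 carries a diaminomethyl group; in `C=[CH:5][NH:2][CH2:1][NH:7]C=O` it carries a formyl group. The varied group stands directly on N7, an atom that exchanges one bond for another.

What has to happen can be read from `C=[CH:5][NH:2][CH2:1][NH:7]C(N)N>>C=[CH:5][NH:7]C(N)N.[NH:2]=[CH2:1]`. The N7-C5 bond forms, N2-C5 breaks and C1-N7 breaks, and the reacting atoms make a ring of four atoms at the saddle point. The fragment made of C1 and N2 leaves as `C=N`.

How high is the barrier in each member? For the convention, unless something else is named, an energy here is an electronic energy at ωB97M-V/def2-TZVP on geometries from B3LYP-D3(BJ)/def2-SVP in the gas phase, and a barrier is counted from the minimum at the reactant end of the path. In the calculation, going from the diaminomethyl member to the formyl member raises the barrier in electronic energy above the minimum at the reactant end of the path at ωB97M-V/def2-TZVP//B3LYP-D3(BJ)/def2-SVP in the gas phase by 17.1 kcal/mol, from 75.5 kcal/mol to 92.6 kcal/mol.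

Where does the step end? For the two ends of the path, the reaction energy in electronic energy between the minima at the two ends of the path at ωB97M-V/def2-TZVP//B3LYP-D3(BJ)/def2-SVP in the gas phase for the diaminomethyl member, 13.2 kcal/mol, and that for the formyl member, 13.5 kcal/mol, are about the same.

Now the transition states. A word on terms: by bond order is meant the Wiberg bond order in the IAO basis, at B3LYP-D3(BJ)/def2-SVP. As for the place along the path, the transition state is central in both members. Several quantities can be taken at once: the two members are about the same in the N7-C5 distance, the mean share of their change in bond order that the three forming and breaking bonds have made and the synchronicity, all at the transition state.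

N7 bears the varied group. The bond to ask about next is C1-N7, the one that N7 gives up. How long is it in each member? The optimised structures show that C1-N7 at the transition state of the formyl member, 1.67 Å, is longer than that bond at the transition state of the diaminomethyl member, 1.56 Å.

How does that bond stand against the new bond at N7? In one member, at the transition state of the diaminomethyl member, C1-N7 is less advanced than N7-C5. In the other, at the transition state of the formyl member, N7-C5 is further along than C1-N7.

The remaining bond is N2-C5, which ties the vinyl carbon to the departing nitrogen. Within the diaminomethyl member, N2-C5 is further along than C1-N7 at the transition state of the diaminomethyl member. Within the formyl member, N7-C5 is further along than N2-C5 at the transition state of the formyl member. Set side by side, N2-C5 at the transition state of the diaminomethyl member, 1.91 Å, is longer than that bond at the transition state of the formyl member, 1.73 Å.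

Which N2-C5 distance goes with which barrier in this pair?

In this pair the lower barrier in electronic energy above the minimum at the reactant end of the path at ωB97M-V/def2-TZVP//B3LYP-D3(BJ)/def2-SVP in the gas phase goes with the longer N2-C5 distance at the transition state.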